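How high is the barrier for `c1cncc(C[S:7][O:2][CH2:5][C:4]#[CH:6])c1>>c1cncc(C[S@:7]([CH:6]=[C:4]=[CH2:5])=[O:2])c1`, and what does its transition state look like?

The forecaster thought of the sulfur atom S7 before anything else, and it reasoned that a lone pair there should attack the terminal alkyne carbon C6. It expected the C5-O2 bond to break during that same attack.

Let us read the drawing slowly, because everything else rests on it. In the reactant, the methylene carbon C5 is joined to O2, and O2 is joined to S7, which also carries the pyridylmethyl group. On its other side C5 is bonded to C4, and C4 is triple-bonded to the terminal carbon C6. In the product, S7 is bonded to C6 and doubly bonded to O2, while C6, C4 and C5 make up the allene unit. So C6-S7 forms and C5-O2 breaks in the same step. Three further bonds change as drawn: C4-C5 rises to a double bond, O2-S7 rises to a double bond, and the triple bond C6-C4 drops to a double bond. The atoms S7, O2, C5, C4 and C6 form a ring of five atoms at the transition state.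

The step drawn here, read from left to right, is a [2,3]-sigmatropic rearrangement of a propargylic sulfenate to an allenyl sulfoxide.

Now for the rest of the forecast. The forecaster judged the step to be strongly exothermic, since a weak sulfur-oxygen single bond would be traded for a strong sulfoxide bond and a new carbon-sulfur bond. For that reason it expected an early transition state that would resemble the reactant. It expected C6-S7 to be still long at that point, and it thought C5-O2 would be stretched only moderately beyond its normal length. The forecaster argued that a good acceptor at the alkyne terminus and a well stabilised product would keep the barrier down, but it was mistaken about the acceptor, since C6 bears only hydrogen and the alkyne is unactivated.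

Let us go to the calculation now and take one question at a time, beginning with the bond that forms. The path ends with a C6-S7 distance of 1.83 Å at the product end of the path. Between the two ends, the calculation finds a C6-S7 distance of 2.36 Å at the transition state; the forecast of 2.55 Å for C6-S7 is 0.19 Å longer than the calculated value.

The bond that breaks comes next. It starts from a C5-O2 distance of 1.43 Å at the reactant end of the path. The optimised saddle structure has a C5-O2 distance of 1.86 Å at the transition state. The forecast of 1.88 Å for C5-O2 is 0.02 Å longer than the calculated value and counts as a hit.

Lengths alone leave open how far each bond has come, so we need a second measure. By bond order is meant the Wiberg bond order in the IAO basis, by charge the IAO charge, at B3LYP-D3(BJ)/def2-SVP. The two bonds of the drawing appear as C6-S7 with a bond order of 0.37 at the transition state and C5-O2 with a bond order of 0.50. The three remaining bonds in the list appear as C4-C5 with a bond order of 1.38, O2-S7 with a bond order of 1.13 and C6-C4 with a bond order of 2.40. C6-S7 has made 44% of its change in bond order, and C5-O2 has made 47% of its change in bond order. The two forming and breaking bonds have made 46% of their change in bond order on average. The blind forecast that the transition state would be early does not hold: the transition state is central.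

Look also at the two atoms of the sulfur-oxygen bond. S7 starts with 0.33 e on S7 at the reactant end of the path and reaches 0.63 e on S7 at the transition state. O2 moves from -0.50 e on O2 at the reactant end of the path to -0.63 e on O2 at the transition state.

That leaves the height of the climb, the first half of your question. Barriers are counted from the minimum at the reactant end of the path; unless something else is named they are given in electronic energy, in the gas phase, at ωB97M-V/def2-TZVP//B3LYP-D3(BJ)/def2-SVP. For this step the calculation yields a barrier of 23.5 kcal/mol in electronic energy above the minimum at the reactant end of the path at ωB97M-V/def2-TZVP//B3LYP-D3(BJ)/def2-SVP in the gas phase. The blind forecast of 19.0 kcal/mol for the barrier in electronic energy above the minimum at the reactant end of the path at ωB97M-V/def2-TZVP//B3LYP-D3(BJ)/def2-SVP in the gas phase lies 4.5 kcal/mol under the calculated value.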